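I start with the ring as drawn. The reactant `C1C[CH2:9]O[CH:7]=[N:8]1` is a six-membered ring. The ring oxygen sits between C9 and C7. C9 is a methylene carbon, and H9 is one of its hydrogens. On its other side C9 is joined to a further ring methylene. C7 carries one hydrogen and a double bond to N8. N8 is bonded on to another ring methylene and bears no hydrogen of its own.

Now the product, `C1C[CH-:9][O+]=[CH:7][NH:8]1`. The former H9 sits on N8. C9 keeps one hydrogen and is drawn with a negative formal charge. The ring oxygen is drawn positive, with a double bond to C7. The ring itself stays closed.

I commit to the bond changes. C9-H9 breaks. N8-H9 forms. C7-N8 drops to a single bond. One hydrogen moves from carbon to nitrogen, across the oxygen and C7 that lie between them. That is the whole step: `C1C[CH2:9]O[CH:7]=[N:8]1>>C1C[CH-:9][O+]=[CH:7][NH:8]1`.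

Now I need energies, and a convention for them: what follows is electronic energy at B3LYP-D3(BJ)/def2-SVP in the gas phase wherever nothing else is named, with each barrier counted from the minimum at the reactant end of the path. The saddle point and the minima on both sides were optimised at that level. The other levels are single points on those structures.

How high is the barrier at the geometry's own level? For the transfer of H9 I find a 71.1 kcal/mol barrier in electronic energy above the minimum at the reactant end of the path at B3LYP-D3(BJ)/def2-SVP in the gas phase. What does the charge-separated product cost? The same level gives a 53.0 kcal/mol reaction energy in electronic energy between the minima at the two ends of the path at B3LYP-D3(BJ)/def2-SVP in the gas phase.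

Next I take the level of the same name that lacks the dispersion term. How far does the number differ there? The single points yield a 71.4 kcal/mol barrier in electronic energy above the minimum at the reactant end of the path at B3LYP/def2-SVP//B3LYP-D3(BJ)/def2-SVP in the gas phase. As for the shift, set against B3LYP-D3(BJ)/def2-SVP, B3LYP/def2-SVP//B3LYP-D3(BJ)/def2-SVP moves the barrier, counted from the minimum at the reactant end of the path, by 0.3 kcal/mol, which counts as about the same, both in electronic energy in the gas phase. For the product end the calculation has a 52.9 kcal/mol reaction energy in electronic energy between the minima at the two ends of the path at B3LYP/def2-SVP//B3LYP-D3(BJ)/def2-SVP in the gas phase.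

One level is left, with another name and another basis set. What does it make of this saddle point? It returns a 74.8 kcal/mol barrier in electronic energy above the minimum at the reactant end of the path at M06-2X/def2-TZVP//B3LYP-D3(BJ)/def2-SVP in the gas phase. The product end comes out as a 58.4 kcal/mol reaction energy in electronic energy between the minima at the two ends of the path at M06-2X/def2-TZVP//B3LYP-D3(BJ)/def2-SVP in the gas phase. I close with the shift for the barrier: set against B3LYP-D3(BJ)/def2-SVP, M06-2X/def2-TZVP//B3LYP-D3(BJ)/def2-SVP raises the barrier, counted from the minimum at the reactant end of the path, by 3.7 kcal/mol, both in electronic energy in the gas phase.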